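Both reactions start from the same ketene fragment, `CC(C)C[C:8](=[O:4])[CH:9]=[C:1]=[O:6]`, in which C8 bears the branched alkyl chain and the carbonyl oxygen O4, and C9 links C8 to the ketene carbon C1. The other molecule is a terminal alkyne that differs in one group: `C[C:5]#[CH:3]` carries a methyl group on C5, and `CO[C:5]#[CH:3]` carries a methoxy group on that carbon. The reaction of the methyl member is drawn as `CC(C)C[C:8](=[O:4])[CH:9]=[C:1]=[O:6].C[C:5]#[CH:3]>>CC(C)C[c:8]1[o:4][c:5](C)[cH:3][c:1](=[O:6])[cH:9]1`, and the methoxy member ends in `CO[c:5]1[cH:3][c:1](=[O:6])[cH:9][c:8](CC(C)C)[o:4]1`. Each product holds a six-membered ring. In both members O4-C5 and C1-C3 are new bonds, and the varied group sits directly on an atom that gains a bond.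

From these structures the forecaster reasoned that the alkyne would donate electron density into the ketene fragment. It expected C3 to attack C1 first, with positive character left on C5. The forecaster argued that a lone pair of the methoxy oxygen should push electron density onto C3 and should ease that positive character at C5. A methyl group on C5 was expected to do both only weakly. The forecaster concluded that the methoxy member would have the lower barrier, and it guessed a definite size for the gap.

Energies are given in electronic energy at ωB97M-V/def2-TZVP//B3LYP-D3(BJ)/def2-SVP in the gas phase, unless something else is named, and a barrier is counted from the separated molecules. The blind forecast that the methoxy member would have the lower barrier holds: the barrier in electronic energy above the separated molecules at ωB97M-V/def2-TZVP//B3LYP-D3(BJ)/def2-SVP in the gas phase for the methoxy member, 10.5 kcal/mol, is lower than that for the methyl member, 20.1 kcal/mol. The barrier in electronic energy above the separated molecules at ωB97M-V/def2-TZVP//B3LYP-D3(BJ)/def2-SVP in the gas phase of the methoxy member lies 9.6 kcal/mol below that of the methyl member. The blind forecast of 7.0 kcal/mol for the gap by which the methoxy member would lie below the other, both barriers taken in electronic energy above the separated molecules at ωB97M-V/def2-TZVP//B3LYP-D3(BJ)/def2-SVP in the gas phase, came out 2.6 kcal/mol too small.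

For the two transition states, by bond order is meant the Wiberg bond order in the IAO basis, by charge the IAO charge, at B3LYP-D3(BJ)/def2-SVP. The transition state is early in both members. The varied group stands on C5. The bond to look at next is O4-C5. Between the two members, O4-C5 at the transition state of the methyl member, 2.31 Å, is shorter than that bond at the transition state of the methoxy member, 2.63 Å. The bond at the hydrogen-bearing end of the alkyne is C1-C3. Here C1-C3 at the transition state of the methoxy member, 2.11 Å, is longer than that bond at the transition state of the methyl member, 2.02 Å. Comparing the two new bonds inside each structure, at the transition state of the methyl member, O4-C5 is less advanced than C1-C3. In the same comparison, at the transition state of the methoxy member, C1-C3 is further along than O4-C5.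

The step ends in the two products, and there the reaction energy in electronic energy between the separate, relaxed molecules of the two sides at ωB97M-V/def2-TZVP//B3LYP-D3(BJ)/def2-SVP in the gas phase for the methyl member, -58.5 kcal/mol, is higher than that for the methoxy member, -70.4 kcal/mol. Beside these energies, the barrier in electronic energy above the separated molecules at B3LYP-D3(BJ)/def2-SVP in the gas phase for the methyl member, 12.2 kcal/mol, is higher than that for the methoxy member, 3.4 kcal/mol.

The charges on the reacting atoms come next. Starting at the ketene carbon, the charge on C1 at the transition state of the methyl member, 0.43 e, and that at the transition state of the methoxy member, 0.44 e, are about the same. Moving to the oxygen end of the ketene fragment, the charge on O4 at the transition state of the methyl member, -0.47 e, is more positive than that at the transition state of the methoxy member, -0.50 e. At the substituted alkyne carbon, the charge on C5 at the transition state of the methyl member, 0.14 e, is more negative than that at the transition state of the methoxy member, 0.28 e. At the terminal alkyne carbon, the charge on C3 at the transition state of the methoxy member, -0.33 e, is more negative than that at the transition state of the methyl member, -0.27 e. Does the charge on C3 go along with the barrier here?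

In this pair the lower barrier in electronic energy above the separated molecules at ωB97M-V/def2-TZVP//B3LYP-D3(BJ)/def2-SVP in the gas phase goes with the more negative charge on C3 at the transition state.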